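In `CC[C:7]#[N+:9][N-:8]C.CCO[C:4](C)=[CH2:2]>>CCO[C@:4]1(C)[N:8](C)[N:9]=[C:7](CC)[CH2:2]1`, the nitrile imine `CC[C:7]#[N+:9][N-:8]C` bears an ethyl group on C7 and a methyl group on N8, and the alkene `[CH2:2]=[C:4](C)OCC` bears a methyl group and an ethoxy group on C4, with C2 as a methylene end. The step drawn here, read from left to right, is a 1,3-dipolar cycloaddition of a nitrile imine to an alkene. In the drawing of the nitrile imine, C7 is triply bonded to N9, which carries a positive formal charge, and N8, singly bonded to N9, carries a negative one. Two bonds form: C7-C2 joins the carbon end of the nitrile imine to the methylene end of the alkene, and N8-C4 joins the negatively charged nitrogen to the carbon with the ethoxy group. C2-C4 drops to a single bond, and C7-N9 is drawn as a double bond in the product `CCO[C@@:4]1(C)[CH2:2][C:7](CC)=[N:9][N:8]1C`, where both nitrogens are formally neutral. This product holds a five-membered ring, running C7, C2, C4, N8, N9. C4 is a stereocentre there, drawn as one configuration, with the ethoxy group, the methyl group, N8 and C2 as its four substituents. Every barrier is taken from the separated molecules; every structure stays as optimised in the gas phase; a solvent model changes the energy alone; every barrier here is an electronic energy at B3LYP-D3(BJ)/def2-SVP. In the gas phase this step's barrier is 3.9 kcal/mol; in a conductor-like polarizable continuum model of toluene it is 5.1 kcal/mol, and the shift is +1.2 kcal/mol. In the class as counted, 217 steps, the same change of medium shifts the barrier by +1.2 kcal/mol in the median, and by +0.8 kcal/mol to +1.7 kcal/mol in eight of ten; this step, itself counted, lies within that span. For a further step that belongs to this class, the barrier in the gas phase plus 1.2 kcal/mol serves as the estimate of the one in the conductor-like model of toluene, plus or minus 0.5 kcal/mol (so far does the span reach from its median); what the margin covers is the shift's spread among the counted steps, not a model's error. For the step at hand, 3.9 kcal/mol plus 1.2 kcal/mol gives 5.1 kcal/mol, the very value computed in the conductor-like model of toluene, to the tenth; with nothing added the gap would be 1.2 kcal/mol.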